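Note to self, groups on and next to the reacting atoms, read off the drawing: `C[S@:6](=[O:7])[C@@:2](C)(c1ccc(F)cc1)[CH3:4]>>C[S:6][OH:7].C[C:2](c1ccc(F)cc1)=[CH2:4]`. The step drawn here, read from left to right, is a sulfoxide syn elimination.

Sulfur S6 carries three things as drawn: a methyl group, the oxygen O7 on a double bond, and the carbon C2. The drawing marks a configuration at S6. C2 is a quaternary carbon: besides S6 it bears a para-fluorophenyl ring, a methyl group and the carbon C4. In the unlabelled reactant `C[S@](=O)C(C)(C)c1ccc(F)cc1`, C4 is simply a second methyl group on that carbon. The labels pick it out, and the one of its three hydrogens that moves is called H4 here. C4 bears only C2 and hydrogens. The fluorine stands on the ring opposite the ring carbon bonded to C2. Following the drawn bonds, a chain runs from O7 through S6, C2 and C4 to H4.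

Read from left to right, one bond forms and two break. H4-O7 forms, so the hydrogen ends up on the oxygen. H4-C4 breaks. C2-S6 breaks, and that splits the molecule into two pieces. C4-C2 rises to a double bond, and S6-O7 drops to a single bond. The fluorophenyl ring and both methyl groups that stay put have no bond on this list.

One product is the sulfenic acid `C[S:6][OH:7]`, where O7 now bears the former H4 and S6 holds only its methyl group and O7. The other is the alkene `[CH2:4]=[C:2](C)c1ccc(F)cc1`, whose new double bond joins C2 and C4, leaving C4 as a methylene end.

In this class one molecule passes through the saddle point; level, geometries and harmonic frequencies: B3LYP-D3(BJ)/def2-SVP, gas phase; both barriers count from the reactant at its lowest located minimum.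

Added here is the change in zero-point energy, the energy that a molecule's vibrations keep even at absolute zero.

A correction of -3.6 kcal/mol leads from 19.8 kcal/mol in electronic energy to 16.2 kcal/mol with zero-point energy.

Over 66 counted reactions of the class: a median of -4.0 kcal/mol, -4.3 kcal/mol to -3.6 kcal/mol for four in five.

A margin of 0.4 kcal/mol around the electronic barrier less 4.0 kcal/mol took in at least four in five of these reactions: keep it for a further reaction.

For this reaction the median correction gives 15.8 kcal/mol, the computed barrier 16.2 kcal/mol: a gap of 0.4 kcal/mol, inside the margin. This step's electronic barrier is better taken from ωB97M-V/def2-TZVP, which on the same geometries gives 34.3 kcal/mol.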